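`Fc1ccc([C:2]#[N+:3][O-:5])cc1.C[C:4]1=[CH:7]C1`

The bonds change within a ring of five reacting atoms at the saddle point: C2, N3 and O5 of `[O-][N+]#Cc1ccc(F)cc1`, and C4 and C7 of `CC1=CC1`. Written with its labels, the step is `Fc1ccc([C:2]#[N+:3][O-:5])cc1.C[C:4]1=[CH:7]C1>>C[C@@:4]12C[C@@H:7]1[C:2](c1ccc(F)cc1)=[N:3][O:5]2`. In the first partner, C2 carries the fluorophenyl group and is drawn with a triple bond to N3, which bears a formal positive charge; O5, on the far side of N3, bears the negative one. In the second partner, C4 and C7 are the two doubly bonded carbons of a three-membered ring, and C4 carries the methyl group. Two bonds form: C2-C7 is a new bond, and O5-C4 is a new bond. C2-N3 drops to a double bond, and C7-C4 drops to a single bond. The three-membered ring stays intact in the product `C[C@@:4]12C[C@@H:7]1[C:2](c1ccc(F)cc1)=[N:3][O:5]2`, where it shares the C7-C4 edge with the new heterocycle.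

The stationary points of this case, the saddle point and the minima on both sides, were optimised at B3LYP-D3(BJ)/def2-SVP in the gas phase; each further level enters as a single point on those structures. What is open is a matter of numbers. How high is the barrier at the level of the optimisation? What does each of the other levels return for it, and for the reaction energy? By how much does each barrier differ from that of the optimisation level?

A convention comes before the energies: unless something else is named, an energy here is an electronic energy at B3LYP-D3(BJ)/def2-SVP in the gas phase, and a barrier is counted from the separated molecules. For the barriers, with the saddle point and the minima on both sides kept as optimised at B3LYP-D3(BJ)/def2-SVP, the barrier in electronic energy above the separated molecules in the gas phase comes to 5.7 kcal/mol at B3LYP-D3(BJ)/def2-SVP, 12.4 kcal/mol at B3LYP/def2-SVP, 12.3 kcal/mol at M06-2X/def2-TZVP, 9.7 kcal/mol at ωB97M-V/def2-TZVP, 9.2 kcal/mol at ωB97X-D/def2-SVP and 11.8 kcal/mol at ωB97X-D/def2-TZVP.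

The reaction energies form a separate set. The optimisation level yields a -68.8 kcal/mol reaction energy in electronic energy between the separate, relaxed molecules of the two sides at B3LYP-D3(BJ)/def2-SVP in the gas phase. Next stands a -62.1 kcal/mol reaction energy in electronic energy between the separate, relaxed molecules of the two sides at B3LYP/def2-SVP//B3LYP-D3(BJ)/def2-SVP in the gas phase. A third entry is a -70.5 kcal/mol reaction energy in electronic energy between the separate, relaxed molecules of the two sides at M06-2X/def2-TZVP//B3LYP-D3(BJ)/def2-SVP in the gas phase. There follows a -75.7 kcal/mol reaction energy in electronic energy between the separate, relaxed molecules of the two sides at ωB97M-V/def2-TZVP//B3LYP-D3(BJ)/def2-SVP in the gas phase. The remaining two entries are a -75.6 kcal/mol reaction energy in electronic energy between the separate, relaxed molecules of the two sides at ωB97X-D/def2-SVP//B3LYP-D3(BJ)/def2-SVP in the gas phase and a -71.0 kcal/mol reaction energy in electronic energy between the separate, relaxed molecules of the two sides at ωB97X-D/def2-TZVP//B3LYP-D3(BJ)/def2-SVP in the gas phase.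

The differences in the barrier are then taken against the optimisation level, in the same order. Going from B3LYP-D3(BJ)/def2-SVP to B3LYP/def2-SVP//B3LYP-D3(BJ)/def2-SVP, in electronic energy in the gas phase, raises the barrier, counted from the separated molecules, by 6.7 kcal/mol. Going from B3LYP-D3(BJ)/def2-SVP to M06-2X/def2-TZVP//B3LYP-D3(BJ)/def2-SVP, in electronic energy in the gas phase, raises the barrier, counted from the separated molecules, by 6.6 kcal/mol. Going from B3LYP-D3(BJ)/def2-SVP to ωB97M-V/def2-TZVP//B3LYP-D3(BJ)/def2-SVP, in electronic energy in the gas phase, raises the barrier, counted from the separated molecules, by 4.0 kcal/mol. Going from B3LYP-D3(BJ)/def2-SVP to ωB97X-D/def2-SVP//B3LYP-D3(BJ)/def2-SVP, in electronic energy in the gas phase, raises the barrier, counted from the separated molecules, by 3.5 kcal/mol. Going from B3LYP-D3(BJ)/def2-SVP to ωB97X-D/def2-TZVP//B3LYP-D3(BJ)/def2-SVP, in electronic energy in the gas phase, raises the barrier, counted from the separated molecules, by 6.0 kcal/mol.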